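`C/[N:2]=[N+:4](\C)[N-:8]C(=O)C(F)(F)F.c1cc([C:9]#[CH:5])ccn1>>C[N:2]1[N:4](C)[N:8](C(=O)C(F)(F)F)[C:9](c2ccncc2)=[CH:5]1`

`C/[N:2]=[N+:4](\C)[N-:8]C(=O)C(F)(F)F.CC(C)[C:9]#[CH:5]>>CC(C)[C:9]1=[CH:5][N:2](C)[N:4](C)[N:8]1C(=O)C(F)(F)F`

As drawn, from left to right, either reaction is a 1,3-dipolar cycloaddition of an azimine to an alkyne.

One group separates the two reactions: the substituent on C9 of the alkyne. In the 4-pyridyl member it is a pyridine ring, attached through the ring carbon opposite the ring nitrogen; in the isopropyl member it is an isopropyl group. The other partner is the same azimine in both members, an open chain of three nitrogen atoms. N2 carries a methyl group and is double-bonded to N4. N4 carries a second methyl group and the formal positive charge. N8 carries the formal negative charge and a trifluoroacetyl group. Each alkyne is terminal: C5 bears a hydrogen atom and is triple-bonded to C9. In both members two new bonds form. N2-C5 joins one end of the nitrogen chain to the unsubstituted alkyne carbon, and N8-C9 joins the other end to the substituted alkyne carbon, the very atom that bears the changed group. As drawn, N2-N4 drops to a single bond and C5-C9 drops to a double bond. Each product is a neutral ring of five atoms, N2, N4, N8, C9 and C5, with its one ring double bond between C5 and C9 and with methyl groups on N2 and N4. The trifluoroacetyl group stays on N8, and the two products differ at C9 alone.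

Each structure is the one optimised at B3LYP-D3(BJ)/def2-SVP, whatever the level of its energy; at 1.0 kcal/mol or less a gap counts as too close to call; a barrier means, for both members, the height above the separated molecules; the kind of energy and the medium stay the same throughout: electronic energy, in the gas phase.

The barriers at B3LYP-D3(BJ)/def2-SVP are 5.8 kcal/mol for the 4-pyridyl member and 4.4 kcal/mol for the isopropyl member: the two lie 1.4 kcal/mol apart, and the isopropyl member has the lower barrier.

The 4-pyridyl member's barrier stands at 12.8 kcal/mol and the isopropyl member's at 11.3 kcal/mol at ωB97M-V/def2-TZVP, a gap of 1.5 kcal/mol with the isopropyl member as the lower.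

Set against B3LYP-D3(BJ)/def2-SVP, ωB97M-V/def2-TZVP moves the 4-pyridyl member's barrier by +7.0 kcal/mol and the isopropyl member's by +6.9 kcal/mol: the gap (the isopropyl member's barrier less the 4-pyridyl member's) goes from -1.4 kcal/mol to -1.5 kcal/mol and so moves by 0.1 kcal/mol.

Among 354 counted pairs that 297 reactions of the class form, the median size of a barrier's move is 6.0 kcal/mol, that of a gap's move 0.5 kcal/mol; 1.6 kcal/mol or less is the move of eight gaps in ten; 213 of the pairs have a gap that is called at B3LYP-D3(BJ)/def2-SVP: at ωB97M-V/def2-TZVP the order is kept in 187 of these, turned round in 1 and too close to call in 25; this pair is among those counted.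

With a further pair of the class in view, the gap at ωB97M-V/def2-TZVP is usually found within 1.6 kcal/mol of the gap at B3LYP-D3(BJ)/def2-SVP; against a gap's 0.5 kcal/mol, a barrier's own median move is 6.0 kcal/mol: twice as much or more; none of these numbers says how accurate either level is.

This pair's own move of the gap, 0.1 kcal/mol, lies within the 1.6 kcal/mol that covers eight cases of ten; the pair's order holds: the isopropyl member has the lower barrier at B3LYP-D3(BJ)/def2-SVP and at ωB97M-V/def2-TZVP.

How often such an estimate holds was counted on some computed cases of the class; for further cases it may hold less often.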